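Faced with the two structures, a forecaster would begin by asking which end of the alkene should meet which end of the ring. The reaction as drawn is `COC(=O)[c:7]1c(=O)o[cH:8][cH:4][cH:2]1.CS[C:5](C)=[CH2:9]>>COC(=O)[C@:7]12C(=O)O[C@H:8]([CH:4]=[CH:2]1)[C@@:5](C)(SC)[CH2:9]2`. As drawn, from left to right, this step is a Diels-Alder reaction of a 2-pyrone with an alkene. Partner A is `COC(=O)[c:7]1[cH:2][cH:4][cH:8]oc1=O`, which bears C2, C4, C7 and C8, and partner B is `[CH2:9]=[C:5](C)SC`, which bears C5 and C9.

Partner A is a six-membered ring with one ring oxygen and a lactone carbonyl. C7 carries the ester group and stands next to the lactone carbonyl carbon, while C8 is bonded to the ring oxygen. In partner B, C5 carries a methyl and a methylthio group, and C9 is the terminal methylene. The product shows two new bonds, C7-C9 and C8-C5, and the lactone unit bridges C7 and C8. C2-C4 rises to a double bond, while C7-C2, C4-C8 and C9-C5 drop to single bonds.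

The forecaster reasoned that partner A should be electron-poor and, mistakenly, that its ester group should make C7 the most electrophilic end (an ester on C7 in fact makes the far end of the diene, C8, the more electrophilic one). It reasoned that the sulfur lone pair should push electron density onto C9, the nucleophilic end of partner B. The forecaster concluded that the contact between C9 and C7 should be the decisive one. It expected a short C7-C9 distance at the transition state. It expected C8-C5 to stay much longer, because C5 should be the less nucleophilic alkene carbon and its methyl and methylthio groups should get in the way. The forecaster argued that sulfur should be a weaker donor than oxygen or nitrogen and that the groups on C5 should add to the cost. From these two points the forecaster inferred a value for the barrier above the complex of the partners. The forecaster judged the transition state to be early because one bond was expected to stay long and C8 and C5 to have hardly begun to pyramidalize.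

The optimised saddle point has C7-C9 measuring 2.19 Å at the transition state. The forecast of 2.08 Å for C7-C9 came out 0.11 Å too short, which counts as a hit. The other new bond appears as C8-C5 measuring 2.15 Å. The forecast of 2.80 Å for C8-C5 came out 0.65 Å too long. For comparison, the new bonds appear in the product as C7-C9 measuring 1.57 Å at the product end of the path and C8-C5 measuring 1.56 Å.

How far have these bonds come? Bond orders are Wiberg bond orders in the IAO basis and charges are IAO charges, at B3LYP-D3(BJ)/def2-SVP. In these terms the new bonds show C7-C9 with a bond order of 0.41 at the transition state and C8-C5 with a bond order of 0.41. The two forming bonds have made 43% of their change in bond order on average, with a synchronicity of 1.00 at the transition state. The blind forecast that the transition state would be early does not hold: the transition state is central. At the transition state, C8-C5 and C7-C9 are about equally far along, and the path has a single stage. The bonds of the ring show C2-C4 with a bond order of 1.54 at the transition state, C7-C2 with a bond order of 1.28 and C4-C8 with a bond order of 1.31. The alkene bond of partner B stands as C9-C5 with a bond order of 1.39.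

The frontier orbitals come next. Partner A has the HOMO of partner A at -6.9 eV at B3LYP-D3(BJ)/def2-SVP and the LUMO of partner A at -2.5 eV at B3LYP-D3(BJ)/def2-SVP. Partner B has the HOMO of partner B at -5.8 eV at B3LYP-D3(BJ)/def2-SVP and the LUMO of partner B at 0.4 eV at B3LYP-D3(BJ)/def2-SVP. Between the two molecules, the gap from the HOMO of partner A to the LUMO of partner B at B3LYP-D3(BJ)/def2-SVP, 7.4 eV, is larger than the gap from the HOMO of partner B to the LUMO of partner A at B3LYP-D3(BJ)/def2-SVP, 3.3 eV.

The energies remain. Barriers are counted from the complex of the two partners; unless something else is named they are given in electronic energy, in the gas phase, at ωB97M-V/def2-TZVP//B3LYP-D3(BJ)/def2-SVP. The calculation assigns the step a reaction energy in electronic energy between the minima at the two ends of the path at ωB97M-V/def2-TZVP//B3LYP-D3(BJ)/def2-SVP in the gas phase that comes to -20.3 kcal/mol. What does reaching the saddle point cost each molecule? The electronic distortion energy of partner A at B3LYP-D3(BJ)/def2-SVP in the gas phase, 25.9 kcal/mol, is larger than that of partner B, 15.9 kcal/mol. Against that cost stands an electronic interaction energy of -24.6 kcal/mol between the two distorted partners at the transition state at B3LYP-D3(BJ)/def2-SVP in the gas phase. The climb then comes to a 17.2 kcal/mol barrier in electronic energy above the separated molecules at B3LYP-D3(BJ)/def2-SVP in the gas phase. Taken from the complex, the same climb is a 27.3 kcal/mol barrier in electronic energy above the complex of the two partners at B3LYP-D3(BJ)/def2-SVP in the gas phase. The depth of the complex is no sharp number here: in a double-zeta basis close partners borrow each other's basis functions, and that lowers both the complex and the transition state by a few kcal/mol against the separated molecules. Turning to continuum models, going from the gas phase to a conductor-like polarizable continuum model of toluene at B3LYP-D3(BJ)/def2-SVP, in electronic energy, moves the barrier, counted from the separated molecules, by 0.9 kcal/mol, which counts as about the same. For the polar medium, going from the gas phase to a conductor-like polarizable continuum model of acetonitrile at B3LYP-D3(BJ)/def2-SVP, in electronic energy, raises the barrier, counted from the separated molecules, by 1.6 kcal/mol.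

Single-point treatments on the same structures give further values. One of them is a 32.3 kcal/mol barrier in electronic energy above the complex of the two partners at B3LYP/6-31G(d)//B3LYP-D3(BJ)/def2-SVP in the gas phase. Another is a 27.2 kcal/mol barrier in electronic energy above the complex of the two partners at B3LYP-D3(BJ)/6-31G(d)//B3LYP-D3(BJ)/def2-SVP in the gas phase. A third is a 27.0 kcal/mol barrier in electronic energy above the complex of the two partners at M06-2X/6-31G(d)//B3LYP-D3(BJ)/def2-SVP in the gas phase. The reference treatment gives a 29.8 kcal/mol barrier in electronic energy above the complex of the two partners at ωB97M-V/def2-TZVP//B3LYP-D3(BJ)/def2-SVP in the gas phase. The blind forecast of 20.0 kcal/mol for the barrier in electronic energy above the complex of the two partners at ωB97M-V/def2-TZVP//B3LYP-D3(BJ)/def2-SVP in the gas phase came out 9.8 kcal/mol too low.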